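The bonds to be made and broken, by their labels, are read off this drawing: `CC/[CH:3]=[N+:5](/C)[CH2-:9].CO[C:8](C)=[CH2:4]>>CC[C@@H:3]1[N:5](C)[CH2:9][C@:8](C)(OC)[CH2:4]1`. As drawn, from left to right, this step is a 1,3-dipolar cycloaddition of an azomethine ylide to an alkene. Two bonds form, C3-C4 and C9-C8. No bond breaks outright: C3-N5 drops to a single bond, and C4-C8 drops to a single bond. The ylide `[CH2-:9]/[N+:5](C)=[CH:3]\CC` has a three-atom core of C3, N5 and C9. C3 carries an ethyl group and one hydrogen and is double-bonded to N5. N5 carries a methyl group and the formal positive charge, and C9 is a methylene end with the formal negative charge. The alkene `[CH2:4]=[C:8](C)OC` has an unsubstituted methylene end, C4, double-bonded to C8, and C8 carries a methyl group and a methoxy group. At the saddle point the five reacting atoms form a ring, and the transition state is endo, with the methyl group on C8 as the reference group. The product `CC[C@H:3]1[CH2:4][C@@:8](C)(OC)[CH2:9][N:5]1C` holds a new saturated ring of five atoms, with nitrogen as its one heteroatom. N5 is now neutral and bears its methyl group, C3 bears the ethyl group and one hydrogen, C8 bears the methyl and methoxy groups, and C4 and C9 are ring methylenes. Harmonic frequencies, geometries and energies all come from B3LYP-D3(BJ)/def2-SVP; ideal gases, 1 atm each, 298.15 K; both barriers are heights above the separated molecules; throughout this class two molecules meet at the saddle point. To reach a free energy of activation the electronic barrier is corrected for zero-point energy, for thermal enthalpy and, through minus the temperature times its change, for entropy. This step's barrier: 5.2 kcal/mol in electronic energy, 20.9 kcal/mol in free energy; the correction is +15.7 kcal/mol. +14.6 kcal/mol is the entropy term by itself: where two molecules moved and turned freely, one unit does so at the saddle point, and the rest has become vibration. +14.3 kcal/mol is the median correction over 170 of the class's steps, and +13.3 kcal/mol to +15.2 kcal/mol holds four in five of them; the step told here lies over that range. The electronic barrier of a further step, raised by 14.3 kcal/mol, estimates the barrier in free energy; the margin, 1.0 kcal/mol, was enough for at least four in five counted steps. The rule's answer for this step is 19.5 kcal/mol, the calculated barrier 20.9 kcal/mol; they part by 1.4 kcal/mol: outside the margin.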